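`CS(=O)(=O)c1cc[c:5]([C@@:4]2([C:8]([NH:2][c:3]3scc[n:1]3)=[O:7])C[C@H]2C2CCCCC2)cc1`

A: Beside C8 sits C4, a cyclopropane carbon that carries a phenyl ring through C5, with a methylsulfonyl group at the far end of that ring. A neighbouring cyclopropane carbon holds a cyclohexyl ring. C8 also bears O7, and N2 bears H2 and a thiazole ring, joined through C3, which sits between the ring sulfur and N1. Here is the molecule: `CS(=O)(=O)c1cc[c:5]([C@@:4]2([C:8]([NH:2][c:3]3scc[n:1]3)=[O:7])C[C@H]2C2CCCCC2)cc1`.

B: What moves in it?

A: The motion is a rotation around the bond from carbon to nitrogen in an N-aryl amide.

B: Where do the figures come from?

A: Structures and energies stem from OrbMol v2 (a neural network potential).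

B: Which group on N2 faces O7, and does that change?

A: The side of O7 is held by C3 at the start and by H2 at the end. The dihedral angle O7-C8-N2-C3 is about 0° at the start, -60° at the transition state and about -170° at the end. The torsion O7-C8-N2-H2 passes from about 175° at the start to 69° in the transition state and to about 10° at the end.

B: How do those groups pass O7?

A: At the transition state both groups on N2 lean toward O7, one on each face of the carbonyl plane.

B: Does N2 stay planar, and does C8-N2 stretch on the way?

A: At the transition state the total of the bond angles around N2 comes to about 340°; it is 360° at the start and 360° at the end. C8-N2 reads 1.46 Å at the transition state, against 1.37 Å at the start and 1.38 Å at the end.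

B: Both C4-C8 and N2-C3 touch the moving bond. Does either of them stay still?

A: The group joined through C4-C8 turns as well. The torsion C5-C4-C8-O7 passes from about -30° through -1° in the transition structure to about 60°. C8-C4 runs from 1.51 Å through 1.49 Å at the saddle to 1.51 Å. A turn about N2-C3 comes with the motion. The twist about N2-C3 (zero when flat) is about 0° at the start, about 35° at the transition state and about 45° at the end.

B: What does the calculation stand on?

A: OrbMol v2 was trained to match ωB97M-V/def2-TZVPD.

B: And how much energy does the turn cost?

A: Gas-phase electronic energy is meant, counted from the starting minimum. The path crosses a saddle point 13.7 kcal/mol above the start. The path started from a single initial conformer. The step ends 6.8 kcal/mol above its start, leaving 6.9 kcal/mol for the reverse step.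

B: Is this the only route for the turn?

A: Just one of the two ways over the top was calculated.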